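`CC/[CH:7]=[N+:8](/C)[O-:4].CCOC[C:1]#[CH:2]`

On the board goes a ring of five atoms: C7, N8, O4, C2 and C1. These are the atoms in which the bonds change, and we keep them in view all the way round. The reaction as drawn is `CC/[CH:7]=[N+:8](/C)[O-:4].CCOC[C:1]#[CH:2]>>CCOC[C:1]1=[CH:2][O:4][N:8](C)[C@@H:7]1CC`. The step drawn here, read from left to right, is a 1,3-dipolar cycloaddition of a nitrone to an alkyne.

Let us read the left side slowly. C7 carries an ethyl group and a hydrogen and is double-bonded to N8. N8 carries a methyl group and a formal positive charge, and it is joined to O4, which bears a formal negative charge. In the second molecule, C1 carries an ethoxymethyl group and is triple-bonded to C2, and C2 carries a hydrogen.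

Now the right side. C7 is joined to C1 and O4 is joined to C2, so a ring closes, and the formal charges on N8 and O4 are gone. Around the new ring we read C1, C2, O4, N8 and C7, with the ethoxymethyl group still on C1, the ethyl group still on C7 and the methyl group still on N8. C7-C1 forms. O4-C2 forms. C7-N8 drops to a single bond. C1-C2 is drawn triple on the left and double on the right. N8-O4 is drawn single on both sides.

Before we walk the path, we agree on how to read the numbers. Here the level is B3LYP-D3(BJ)/def2-SVP in the gas phase, energies are told in electronic energy and a barrier is measured from the complex of the two partners, save where something else is named. By bond order is meant the Wiberg bond order in the IAO basis.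

We start with the distances between C7 and C1 and between O4 and C2. In the calculation, at 2% of the stretch of the path in which the bonds change, the electronic energy at B3LYP-D3(BJ)/def2-SVP in the gas phase is 7.3 kcal/mol above the complex of the two partners, with C7-C1 at 2.69 Å (bond order 0.05), O4-C2 at 2.49 Å (0.07).

Where does the transition state lie? The transition state lies at 41% of the stretch of the path in which the bonds change. And how high does it stand? The calculation puts the climb to it at a barrier of 16.0 kcal/mol above the complex of the two partners, in electronic energy at B3LYP-D3(BJ)/def2-SVP in the gas phase. Beside that stands a barrier of 18.9 kcal/mol above the complex of the two partners, in electronic energy at ωB97M-V/def2-TZVP//B3LYP-D3(BJ)/def2-SVP in the gas phase. The path runs in one stage.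

Is this transition state early or late? Early or late is judged here by the bond orders: on average the two forming bonds have come 31% of their way at the transition state (early under 40%, late over 60%), which makes it early; the place on the way, in per cent of the stretch, is a second measure.

We go on along the path and look once more at C7-C1 and O4-C2. The calculation has that at 98% of the stretch of the path in which the bonds change, the electronic energy at B3LYP-D3(BJ)/def2-SVP in the gas phase is 32.0 kcal/mol below the complex of the two partners, with C7-C1 at 1.57 Å (bond order 0.94), O4-C2 at 1.45 Å (1.00). The point at 98% of that stretch is not the path's end: its energy stands 10.5 kcal/mol above the minimum at the product end of the path. The calculation finds a -42.5 kcal/mol reaction energy between the minima at the two ends of the path, in electronic energy at B3LYP-D3(BJ)/def2-SVP in the gas phase.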